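Study notes, for later. Reactant end of the path, two separate molecules: `CCc1cccc([C:3]#[N+:7][S-:8])c1.N#C[C:2]#[C:1]C#N>>CCc1cccc(-[c:3]2[n:7][s:8][c:1](C#N)[c:2]2C#N)c1`. The step drawn here, read from left to right, is a 1,3-dipolar cycloaddition of a nitrile sulfide to an alkyne.

Read the left molecule from the ring outward. A benzene ring carries an ethyl group and, in the meta position, C3, which is triply bonded to N7, and N7 is bonded to S8, the terminal atom. N7 has a formal plus charge and S8 a formal minus charge. The right molecule is a short chain with C2 and C1 triply bonded in the middle, and each of these two carbons holds one cyano group. It contains carbon and nitrogen only, with no hydrogen atom anywhere.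

The drawn product has a five-membered ring with one nitrogen, one sulfur and three carbons. Around that ring the atoms run C3, N7, S8, C1, C2, and the formal charges are gone from the drawing. C3 and S8 are the two ends of the chain C3, N7, S8, and C2 and C1 are the two carbons they meet. Two bonds form, C3-C2 and S8-C1. Nothing is drawn as breaking, and no atom leaves: the two molecules add up to one. C3-N7 and C2-C1 are both drawn triple on the left and as ring bonds on the right. The benzene ring stays on C3, and the two cyano groups stay on C1 and C2.

Conventions for these notes: the level is B3LYP-D3(BJ)/def2-SVP in the gas phase and the energies are given in electronic energy, unless something else is named; a barrier is counted from the complex of the two partners. The bond orders are of Wiberg's kind, in the IAO basis.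

The pair to keep an eye on is C3-C2 and S8-C1. What do they look like partway up the climb? At 24% of the stretch of the path in which the bonds change the electronic energy at B3LYP-D3(BJ)/def2-SVP in the gas phase is 8.2 kcal/mol above the complex of the two partners, with C3-C2 at 2.59 Å (bond order 0.11), S8-C1 at 2.56 Å (0.24).

Where does the transition state lie? The transition state lies at 33% of the stretch of the path in which the bonds change. Judged by how far the bond changes have come, the transition state is early.

How high is it? The calculation gives a barrier in electronic energy above the complex of the two partners at B3LYP-D3(BJ)/def2-SVP in the gas phase that comes to 8.8 kcal/mol. Beside it goes a barrier in electronic energy above the complex of the two partners at ωB97M-V/def2-TZVP//B3LYP-D3(BJ)/def2-SVP in the gas phase that comes to 8.4 kcal/mol. The path has a single stage.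

How do C3-C2 and S8-C1 stand past the transition state? At 48% of the stretch of the path in which the bonds change the electronic energy at B3LYP-D3(BJ)/def2-SVP in the gas phase is 5.7 kcal/mol above the complex of the two partners, with C3-C2 at 2.24 Å (bond order 0.37), S8-C1 at 2.33 Å (0.50). At 48% of that stretch the path is not yet at its end: the energy there lies 73.7 kcal/mol above the minimum at the product end of the path. The step as a whole comes with a reaction energy in electronic energy between the minima at the two ends of the path at B3LYP-D3(BJ)/def2-SVP in the gas phase that comes to -68.0 kcal/mol. B3LYP-D3(BJ)/def2-SVP puts this step's reaction energy too high: on the same geometries ωB97M-V/def2-TZVP gives -82.3 kcal/mol.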